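The reactant `C[C@@H:5]1[C:3](=O)[CH:4]=[C:9]1C1OCCO1` is a four-membered carbon ring with a dioxolane ring attached to it. C3 carries the carbonyl oxygen. C5, next to it, carries a methyl group and a hydrogen. C9 carries the dioxolane ring and is double-bonded to C4, which carries a hydrogen.

What can this ring do? The bond C3-C5 breaks and the ring opens to a chain. C3-C4 rises to a double bond, C9-C5 rises to a double bond, and C4-C9 drops to a single bond. C3 ends up as the central carbon of a ketene. The bonds give the two paths no separate names, and the alkene at the far end of the chain does. One path is drawn `C[C@@H:5]1[C:3](=O)[CH:4]=[C:9]1C1OCCO1>>C/[CH:5]=[C:9](/C1OCCO1)[CH:4]=[C:3]=O` and ends at the E-alkene. The other is drawn `C[C@@H:5]1[C:3](=O)[CH:4]=[C:9]1C1OCCO1>>C/[CH:5]=[C:9](\C1OCCO1)[CH:4]=[C:3]=O` and ends at the Z-alkene. In the E-alkene the methyl group and the ketene arm stand on the same side of C5-C9, and in the Z-alkene on opposite sides.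

What might one foresee from the drawings alone? The forecaster pictured the fork as two senses of rotation at C5. Outward rotation should leave the methyl group trans to the ketene arm and give the Z-alkene. Inward rotation should give the E-alkene, and the forecaster mistakenly pictured it carrying the methyl past the hydrogen on C4, though the methyl turns towards C3 and that hydrogen points away. On that premise, the forecaster expected that the inward methyl would press on that hydrogen as well as on the growing ketene unit. It also wrongly supposed that an outward methyl should meet only the open side of the molecule, though that methyl turns towards the dioxolane ring on C9. It argued that a mild alkyl donor on the breaking carbon should prefer the outward sense. It judged that the acetal on C9 would be alike in both transition states. The forecaster expected that the Z-alkene path would have the lower barrier. It guessed a size for the gap as well.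

Unless something else is named, an energy here is an electronic energy at ωB97M-V/def2-TZVP on geometries from B3LYP-D3(BJ)/def2-SVP in the gas phase, and a barrier is counted from the reactant at its lowest located minimum. The blind forecast that the Z-alkene path would have the lower barrier holds: the barrier in electronic energy above the reactant at its lowest located minimum at ωB97M-V/def2-TZVP//B3LYP-D3(BJ)/def2-SVP in the gas phase on the E-alkene path, 31.9 kcal/mol, is higher than that on the Z-alkene path, 28.2 kcal/mol. The blind forecast of 4.0 kcal/mol for the gap by which the Z-alkene path would lie below the other, both barriers taken in electronic energy above the reactant at its lowest located minimum at ωB97M-V/def2-TZVP//B3LYP-D3(BJ)/def2-SVP in the gas phase, came out 0.3 kcal/mol too large, which counts as a hit.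

How wide is the fork between the two saddle points? The barrier in electronic energy above the reactant at its lowest located minimum at ωB97M-V/def2-TZVP//B3LYP-D3(BJ)/def2-SVP in the gas phase of the E-alkene path lies 3.7 kcal/mol above that of the Z-alkene path. On these barriers, the Z-alkene path is favoured over the E-alkene path, of the paths computed.

What does the breaking bond look like at each saddle point? The bond orders are of Wiberg's kind, in the IAO basis, at B3LYP-D3(BJ)/def2-SVP. For the bond that breaks, the two paths are about the same in the C3-C5 distance and the share of its change in bond order that C3-C5 has made, all at the transition state. As for the place of the saddle point on the way from ring to chain, the transition state is central in both paths.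

Where do the two paths end? Each ends at its own alkene, and the reaction energy in electronic energy between the separate, relaxed molecules of the two sides at ωB97M-V/def2-TZVP//B3LYP-D3(BJ)/def2-SVP in the gas phase on the Z-alkene path, -2.5 kcal/mol, is higher than that on the E-alkene path, -4.6 kcal/mol.

What do the energies at the level of the geometries show? There, the barrier in electronic energy above the reactant at its lowest located minimum at B3LYP-D3(BJ)/def2-SVP in the gas phase on the E-alkene path, 28.9 kcal/mol, is higher than that on the Z-alkene path, 24.5 kcal/mol.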